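What would a forecaster think on first seeing `[O:5]=[CH:6]O` and `[CH3:8][CH:2]1[CH2:1]O1` set beside `C=COCC(O)O`? The forecaster pictured a single group transfer around a closed loop of six atoms. It reasoned that the carbonyl carbon would add to one end of the breaking ring bond while a methyl hydrogen would go over to the carbonyl oxygen.

Which bonds have to change? The drawn structures answer this. C6-C1 forms and O5-H8 forms. C1-C2 breaks and C8-H8 breaks. In the product C2-C8 is drawn as a double bond and C6-O5 as a single bond. The ring oxygen of the reactant is bonded to C1 and to C2 on both sides of the equation. The six reacting atoms O5, C6, C1, C2, C8 and H8 make up the ring at the saddle point.

How high did the forecaster expect the barrier to be? The forecaster reasoned that a full carbon-carbon sigma bond and a hydrogen of an unactivated methyl group would both have to be given up. It thought that both would be largely broken before the new bonds could compensate. The forecaster judged that the opening of the three-membered ring would cheapen the cleavage somewhat, and that the hydroxyl group on the acid carbon would help the developing diol carbon. It concluded that neither aid would be enough, so the barrier should be very high.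

Where did the forecaster expect the saddle point to sit? The forecaster argued that the bonds gained and the bonds spent would roughly balance. From a near-balanced reaction energy it expected a central transition state. The hydrogen should then stand about equally distant from C8 and O5, with both partial bonds stretched.

What does the geometry look like? The calculation gives C6-C1 at 1.92 Å and O5-H8 at 1.35 Å and C1-C2 at 1.90 Å and C8-H8 at 1.28 Å at the transition state.

How far has each bond changed there? A word on terms: by bond order is meant the Wiberg bond order in the IAO basis, by charge the IAO charge, at B3LYP-D3(BJ)/def2-SVP on the data set's geometries. On the two carbon-carbon bonds: C6-C1 stands at 58% of its change in bond order at the transition state, and C1-C2 stands at 62% of its change in bond order. On the two bonds to hydrogen: O5-H8 stands at 40% of its change in bond order, and C8-H8 stands at 45% of its change in bond order. For the four as a group, on average the four forming and breaking bonds stand at 51% of their change in bond order. The calculation also gives a synchronicity of 0.89 at the transition state.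

What do the energies say? On the convention: what follows is electronic energy at B3LYP-D3/TZVP in the gas phase wherever nothing else is named, with each barrier counted from the separate reactants, each as the data set optimised it on its own. Bond orders and charges are ours, at B3LYP-D3(BJ)/def2-SVP on the geometries of the RGD1 data set; the energies are that set's own, at B3LYP-D3/TZVP; the set assigned the saddle point to this reaction with a trained classifier, and it reports no path followed from it at a DFT level. The calculation gives a 60.2 kcal/mol barrier in electronic energy at B3LYP-D3/TZVP in the gas phase (above the separate reactants, each as the data set optimised it on its own). For the balance of the two sides it gives a reaction energy of -8.7 kcal/mol in electronic energy at B3LYP-D3/TZVP in the gas phase (between the molecules of the two sides, each as the data set optimised it on its own). For the back reaction it gives a reverse barrier of 68.9 kcal/mol in electronic energy at B3LYP-D3/TZVP in the gas phase (above the product as the data set optimised it on its own).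

What became of each item? On the barrier: the blind forecast of 68.0 kcal/mol for the barrier in electronic energy at B3LYP-D3/TZVP in the gas phase (above the separate reactants, each as the data set optimised it on its own) came out 7.8 kcal/mol too high. On the position of the saddle point: the blind forecast that the transition state would be central holds: the transition state is central. On the forming bond to hydrogen: the blind forecast of 1.26 Å for O5-H8 at the transition state came out 0.09 Å too short, which counts as a hit. On the breaking bond to hydrogen: the forecast of 1.38 Å for C8-H8 came out 0.10 Å too long, which counts as a hit. A second calculation, at the more reliable ωB97M-V/def2-TZVP//B3LYP-D3(BJ)/def2-SVP and with each molecule at its lowest located minimum, gives this step a forward barrier of 67.8 kcal/mol.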